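Student: For `C[CH2:4][OH:8].FC(F)(F)[C:6](c1ccccn1)=[O:7]>>C[CH:4]=[O:8].FC(F)(F)[C@H:6](c1ccccn1)[OH:7]`, how high is the barrier, and how far does that number differ from one level of theory to another?

Tutor: Begin with the bonds that have to change. H4-C6 and H8-O7 form, while H4-C4 and O8-H8 break. Look at where these atoms sit on the left of the arrow. H4 stands on C4 and H8 on O8, both in the alcohol. C6 and O7 make up the carbonyl group of the ketone, and C6 also carries a trifluoromethyl group and a pyridine ring. Now read the right-hand side. C4-O8 rises to a double bond, and the alcohol has become an aldehyde. C6-O7 drops to a single bond, and the ketone has become an alcohol with the former H4 on C6 and the former H8 on O7.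

The step drawn here, read from left to right, is an uncatalysed transfer of two hydrogens from an alcohol to a carbonyl group.

Two questions are open. How high does the saddle point of this step stand above the separated molecules? And what energy separates the two sides?

The saddle point and the minima on both sides were optimised at B3LYP-D3(BJ)/def2-SVP, and every other level here is a single point on those geometries. Here the level is B3LYP-D3(BJ)/def2-SVP in the gas phase, energies are told in electronic energy and a barrier is measured from the separated molecules, save where something else is named. The calculation arrives at a 15.9 kcal/mol barrier in electronic energy above the separated molecules at B3LYP-D3(BJ)/def2-SVP in the gas phase. For the two sides it has a -8.5 kcal/mol reaction energy in electronic energy between the separate, relaxed molecules of the two sides at B3LYP-D3(BJ)/def2-SVP in the gas phase.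

What does the barrier come to once the dispersion term is taken away? Next stands a 21.7 kcal/mol barrier in electronic energy above the separated molecules at B3LYP/def2-SVP//B3LYP-D3(BJ)/def2-SVP in the gas phase. Alongside it comes a -7.7 kcal/mol reaction energy in electronic energy between the separate, relaxed molecules of the two sides at B3LYP/def2-SVP//B3LYP-D3(BJ)/def2-SVP in the gas phase. At B3LYP-D3(BJ)/def2-SVP, in electronic energy, the D3(BJ) dispersion term lowers the barrier, counted from the separated molecules, by 5.8 kcal/mol.

The next level keeps the basis set and changes the functional. What does the barrier come to there? This single point yields a 13.5 kcal/mol barrier in electronic energy above the separated molecules at PBE0-D3(BJ)/def2-SVP//B3LYP-D3(BJ)/def2-SVP in the gas phase. The two sides stand at a -9.3 kcal/mol reaction energy in electronic energy between the separate, relaxed molecules of the two sides at PBE0-D3(BJ)/def2-SVP//B3LYP-D3(BJ)/def2-SVP in the gas phase. With B3LYP-D3(BJ)/def2-SVP as the reference, PBE0-D3(BJ)/def2-SVP//B3LYP-D3(BJ)/def2-SVP gives a barrier, counted from the separated molecules, that is 2.4 kcal/mol lower, in electronic energy in the gas phase.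

Two levels remain, one functional with two basis sets. What do they give? The first of them yields a 24.2 kcal/mol barrier in electronic energy above the separated molecules at ωB97X-D/6-311+G(d,p)//B3LYP-D3(BJ)/def2-SVP in the gas phase. For the two sides it has a -9.0 kcal/mol reaction energy in electronic energy between the separate, relaxed molecules of the two sides at ωB97X-D/6-311+G(d,p)//B3LYP-D3(BJ)/def2-SVP in the gas phase. With B3LYP-D3(BJ)/def2-SVP as the reference, ωB97X-D/6-311+G(d,p)//B3LYP-D3(BJ)/def2-SVP gives a barrier, counted from the separated molecules, that is 8.3 kcal/mol higher, in electronic energy in the gas phase.

The second yields a 24.6 kcal/mol barrier in electronic energy above the separated molecules at ωB97X-D/def2-TZVP//B3LYP-D3(BJ)/def2-SVP in the gas phase. For the two sides it has a -8.7 kcal/mol reaction energy in electronic energy between the separate, relaxed molecules of the two sides at ωB97X-D/def2-TZVP//B3LYP-D3(BJ)/def2-SVP in the gas phase. With B3LYP-D3(BJ)/def2-SVP as the reference, ωB97X-D/def2-TZVP//B3LYP-D3(BJ)/def2-SVP gives a barrier, counted from the separated molecules, that is 8.7 kcal/mol higher, in electronic energy in the gas phase.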